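`CC[N+:7](=[CH2:8])[O-:2].CCC[C:4]#[N:5]>>CCC[C:4]1=[N:5][CH2:8][N:7](CC)[O:2]1`

`C1CC1[N+:7](=[CH2:8])[O-:2].CCC[C:4]#[N:5]>>CCC[C:4]1=[N:5][CH2:8][N:7](C2CC2)[O:2]1`

Read from left to right, both reactions drawn here are of one class: each is a 1,3-dipolar cycloaddition of a nitrone to a cyano group.

The single change between the two structures is the group on N7: the ethyl member carries an ethyl group there, and the cyclopropyl member carries a cyclopropyl group, attached through one of its ring carbons. In both members the nitrone has a formal positive charge on N7, which is doubly bonded to the methylene carbon C8 and singly bonded to O2, and O2 bears a formal negative charge. The partner in both is butanenitrile, a propyl chain on the cyano carbon C4, which is triply bonded to N5. Two bonds form in each reaction, C8-N5 and O2-C4, and no bond is drawn as breaking. C8-N7 drops to a single bond, and N5-C4, triple in the nitrile, is drawn as a double bond in the product. The varied group is attached to N7, which is an end of neither new bond; its neighbours C8 and O2 are the nitrone's two ends of those bonds. Each product has a five-membered ring of O2, N7, C8, N5 and C4, with the propyl chain on C4 and the ethyl or cyclopropyl group on N7.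

The level and the medium stay the same throughout: B3LYP-D3(BJ)/def2-SVP, in the gas phase; a gap is called only where it is larger than 1.0 kcal/mol; either member's barrier starts from the separated molecules; both kinds of energy rest on the geometries computed at B3LYP-D3(BJ)/def2-SVP, and the harmonic frequencies are computed there too; a zero-point-corrected energy holds the electronic energy and the zero-point energy of the harmonic vibrations.

In electronic energy the calculation gives 10.6 kcal/mol for the ethyl member and 13.6 kcal/mol for the cyclopropyl member: the two lie 3.0 kcal/mol apart, and the ethyl member has the lower barrier.

The ethyl member's barrier stands at 12.1 kcal/mol and the cyclopropyl member's at 15.0 kcal/mol in the zero-point-corrected energy: the two lie 2.9 kcal/mol apart, and the ethyl member has the lower barrier.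

The change from electronic energy to the zero-point-corrected energy moves the ethyl member's barrier by +1.5 kcal/mol and the cyclopropyl member's by +1.4 kcal/mol; the gap, the cyclopropyl member's barrier less the ethyl member's, goes from +3.0 kcal/mol to +2.9 kcal/mol: a move of 0.1 kcal/mol.

For the 36 pairs counted in this class, which 31 reactions make up, the sizes of the moves have these medians: 1.5 kcal/mol for a barrier, 0.2 kcal/mol for a gap; for eight of ten gaps the move is 0.3 kcal/mol or less; among the 26 pairs with a called gap in electronic energy the order is the same in the zero-point-corrected energy for 25, the other way round for none and too close to call for 1; the count holds this pair too.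

With a further pair of the class in view, the gap in electronic energy stands for the gap in the zero-point-corrected energy, give or take 0.3 kcal/mol in eight cases of ten; the barriers themselves move at least twice as far: 1.5 kcal/mol in the median against 0.2 kcal/mol; none of these numbers says how accurate the harmonic treatment is.

This pair's own move of the gap, 0.1 kcal/mol, lies within the 0.3 kcal/mol of eight in ten; and the order stands: the lower barrier is the ethyl member's in electronic energy and in the zero-point-corrected energy.

How often such an estimate holds was counted on some computed cases of the class; for further cases it may hold less often.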